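`C[N+:9]([C-:1](c1ccc(C(F)(F)F)cc1)[CH:3]=[CH2:8])=[CH2:4]>>C[N:9]1[C:1](c2ccc(C(F)(F)F)cc2)=[CH:3][CH2:8][CH2:4]1`

`C[N+:9]([C-:1](c1ccccc1F)[CH:3]=[CH2:8])=[CH2:4]>>C[N:9]1[C:1](c2ccccc2F)=[CH:3][CH2:8][CH2:4]1`

As drawn, from left to right, either reaction is a 1,5-electrocyclisation of a C-vinyl azomethine ylide.

What stays the same in the 4-(trifluoromethyl)phenyl member and the 2-fluorophenyl member: the whole reacting skeleton, with every label on it. Each reactant is an open chain with a formal plus on N9 and a formal minus on C1. N9 carries a methyl group and a double bond to the methylene carbon C4, and it is also joined to C1. C1 carries the aryl ring and is joined to C3, and C3 has a double bond to the terminal methylene carbon C8. Reading along the chain: C4, N9, C1, C3, C8, with a methylene carbon at each end.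

C4-C8 forms; that is the one new bond as drawn, and no bond breaks. N9-C4 drops to a single bond, C3-C8 drops to a single bond, and C1-C3 rises to a double bond.

The one thing changed is the aryl ring on C1. The 4-(trifluoromethyl)phenyl member has a trifluoromethyl group on the ring carbon opposite the attachment to C1. The 2-fluorophenyl member has a fluorine on a ring carbon next to that attachment. Either way the ring stands on C1, an atom inside the reacting chain, and C1 is neither end of the new bond.

Each product is a neutral five-membered ring with one nitrogen and one carbon-carbon double bond. The methyl group stays on N9, and the aryl ring stays on C1, now doubly bonded to C3.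

The zero of both barriers is the reactant at its lowest located minimum; one set of geometries, from B3LYP-D3(BJ)/def2-SVP, serves both kinds of energy, and the harmonic frequencies come from there too; all barriers here come from one level, B3LYP-D3(BJ)/def2-SVP, in the gas phase; no lower barrier is named where the two lie within 1.0 kcal/mol; 298.15 K and 1 atm, ideal gas, are the conditions of the free energies.

In electronic energy one finds a barrier of 10.8 kcal/mol for the 4-(trifluoromethyl)phenyl member and of 12.0 kcal/mol for the 2-fluorophenyl member: the two lie 1.2 kcal/mol apart, and the 4-(trifluoromethyl)phenyl member has the lower barrier.

In free energy, the 4-(trifluoromethyl)phenyl member has a barrier of 11.1 kcal/mol and the 2-fluorophenyl member one of 11.7 kcal/mol; the gap, 0.6 kcal/mol, is too close to call.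

The change from electronic energy to free energy moves the 4-(trifluoromethyl)phenyl member's barrier by +0.3 kcal/mol and the 2-fluorophenyl member's by -0.3 kcal/mol; the 2-fluorophenyl member's barrier less the 4-(trifluoromethyl)phenyl member's makes a gap of +1.2 kcal/mol before the change and of +0.6 kcal/mol after, a move of 0.6 kcal/mol.

Across 141 counted pairs of 99 reactions in this class, a single barrier moves by a median of 0.3 kcal/mol, the gap of a pair by a median of 0.3 kcal/mol, signs left aside; eight of ten gaps stay within 0.5 kcal/mol; among the 72 pairs with a called gap in electronic energy the order is the same in free energy for 69, the other way round for none and too close to call for 3; the count takes in this pair too.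

Should a further pair of this class come up, take the gap in electronic energy as the estimate of the gap in free energy, usually to within 0.5 kcal/mol; a barrier's own median move, 0.3 kcal/mol, does not exceed a gap's 0.3 kcal/mol; how true the harmonic treatment is lies outside these numbers.

The gap of this pair moves by 0.6 kcal/mol, which lies beyond the 0.5 kcal/mol that covers eight cases of ten; the 4-(trifluoromethyl)phenyl member has the lower barrier in electronic energy; in free energy the two are too close to call.

How often such an estimate holds was counted on some computed cases of the class; for further cases it may hold less often.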